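The azide `C=C[N:4]=[N+:8]=[N-:2]` carries a vinyl group on N4, with N8 in the middle of the chain and N2 bare at the far end. The alkene `C[C:3](CO)=[CH2:5]` has a methyl group and a hydroxymethyl group on C3, while C5 is a plain methylene end. Drawn out in full, the step is `C=C[N:4]=[N+:8]=[N-:2].C[C:3](CO)=[CH2:5]>>C=C[N:4]1[N:8]=[N:2][C@@:3](C)(CO)[CH2:5]1`. The new bonds are N4-C5 and N2-C3, and they close a five-membered ring made of N4, N8, N2, C3 and C5.

As drawn, from left to right, this step is a 1,3-dipolar cycloaddition of an azide to an alkene.

The forecaster reasoned that neither group on C3 would do much to activate the alkene toward the azide. It thought that the vinyl group would make the azide somewhat less reactive. The forecaster assumed that the quaternary center forming at C3 would add a further cost to the barrier. Trading a carbon-carbon pi bond and the azide pi system for two new bonds should release energy. The forecaster reasoned that the ring and its weak nitrogen-nitrogen double bond would give some of that back, and that the quaternary center would trim it a little.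

Now for the figures: energies are given in electronic energy at ωB97M-V/def2-TZVP//B3LYP-D3(BJ)/def2-SVP in the gas phase and a barrier is counted from the separated molecules, unless something else is named. The calculation gives a barrier of 20.6 kcal/mol at ωB97M-V/def2-TZVP//B3LYP-D3(BJ)/def2-SVP in the gas phase, in electronic energy, above the separated molecules. For the climb itself, the blind forecast of 23.0 kcal/mol for the barrier in electronic energy above the separated molecules at ωB97M-V/def2-TZVP//B3LYP-D3(BJ)/def2-SVP in the gas phase was 2.4 kcal/mol too high.

Once zero-point energy is included, the saddle point stands at a barrier of 21.8 kcal/mol at ωB97M-V/def2-TZVP//B3LYP-D3(BJ)/def2-SVP in the gas phase, in electronic energy with zero-point energy, above the separated molecules. Moving on to enthalpy, the figure is a barrier of 21.2 kcal/mol at ωB97M-V/def2-TZVP//B3LYP-D3(BJ)/def2-SVP in the gas phase, in enthalpy, above the separated molecules. Free energy comes next, with a barrier of 34.0 kcal/mol at ωB97M-V/def2-TZVP//B3LYP-D3(BJ)/def2-SVP in the gas phase, in free energy (harmonic, 1 atm), above the separated molecules.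

The treatment of low modes after Grimme places each vibration's entropy between that of a harmonic oscillator and that of a free rotor, closer to the rotor the softer the vibration, and it leaves zero-point energy and enthalpy harmonic.

With that treatment the calculation has a barrier of 34.8 kcal/mol at ωB97M-V/def2-TZVP//B3LYP-D3(BJ)/def2-SVP in the gas phase, in free energy (low modes after Grimme, 1 atm), above the separated molecules. Switching the standard state gives a barrier of 32.1 kcal/mol at ωB97M-V/def2-TZVP//B3LYP-D3(BJ)/def2-SVP in the gas phase, in free energy (harmonic, 1 M), above the separated molecules. Its partner from the low-mode treatment is a barrier of 32.9 kcal/mol at ωB97M-V/def2-TZVP//B3LYP-D3(BJ)/def2-SVP in the gas phase, in free energy (low modes after Grimme, 1 M), above the separated molecules.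

The path ends with a -28.1 kcal/mol reaction energy at ωB97M-V/def2-TZVP//B3LYP-D3(BJ)/def2-SVP in the gas phase, in electronic energy, between the minima at the two ends of the path. The geometry method gives a -23.7 kcal/mol reaction energy at B3LYP-D3(BJ)/def2-SVP in the gas phase, in electronic energy, between the minima at the two ends of the path. The step also has a -37.1 kcal/mol reaction energy at ωB97M-V/def2-TZVP//B3LYP-D3(BJ)/def2-SVP in the gas phase, in electronic energy, between the separate, relaxed molecules of the two sides. The blind forecast of -26.0 kcal/mol for the reaction energy in electronic energy between the separate, relaxed molecules of the two sides at ωB97M-V/def2-TZVP//B3LYP-D3(BJ)/def2-SVP in the gas phase was 11.1 kcal/mol too high.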